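`C/[N+:1]([CH2-:3])=[CH:5]/[C:6](C)=O.C[CH:2]=[CH2:7]`

What happens to the barrier of this cycloaddition when the methyl group on C2 of the alkene is replaced by a methoxycarbonyloxy group?

Good question, and the drawing gets us started. The methyl member runs as `C/[N+:1]([CH2-:3])=[CH:5]/[C:6](C)=O.C[CH:2]=[CH2:7]>>C[N:1]1[CH2:3][C@@H:2](C)[CH2:7][C@@H:5]1[C:6](C)=O`. The dipole is `[CH2-:3]/[N+:1](C)=[CH:5]\[C:6](C)=O`: N1 stands in the middle and also bears a methyl group, C3 is a bare methylene end, and C5 carries the acetyl group through C6. The alkene is `[CH2:7]=[CH:2]C` in the methyl member and `[CH2:7]=[CH:2]OC(=O)OC` in the other. In both, the bonds C5-C7 and C3-C2 form. The product `CC(=O)[C@H]1C[C@H](C)CN1C` contains a five-membered ring.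

Where does the change sit? It sits directly on C2, an atom that gains a bond, and in the methoxycarbonyloxy member an oxygen is attached to C2 in place of the methyl carbon. C7, the alkene's other carbon, carries hydrogens alone.

Before any calculation, what would one expect from these structures? The forecaster reasoned, probably mistakenly, that the acetyl group would make C5 the electron-poor end of the dipole; in the usual picture it makes C5 the enolate-like, nucleophilic end. The forecaster reasoned that the oxygen on C2 would raise the energy of the alkene's filled orbital and polarize the double bond. A methyl group should donate more weakly and without that polarization. The forecaster expected C7 to become more nucleophilic toward C5. The forecaster concluded that the methoxycarbonyloxy member would have the lower barrier. The forecaster guessed a size for the gap as well.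

For the energies, unless something else is named, an energy here is an electronic energy at ωB97M-V/def2-TZVP on geometries from B3LYP-D3(BJ)/def2-SVP in the gas phase and a barrier is counted from the separated molecules. Each member's transition state is the endo one; the exo paths are not compared here. The blind forecast that the methoxycarbonyloxy member would have the lower barrier holds: the barrier in electronic energy above the separated molecules at ωB97M-V/def2-TZVP//B3LYP-D3(BJ)/def2-SVP in the gas phase for the methyl member, 7.4 kcal/mol, is higher than that for the methoxycarbonyloxy member, 4.9 kcal/mol. On the size of the gap, the blind forecast of 2.0 kcal/mol for the gap by which the methoxycarbonyloxy member would lie below the other, both barriers taken in electronic energy above the separated molecules at ωB97M-V/def2-TZVP//B3LYP-D3(BJ)/def2-SVP in the gas phase, came out 0.5 kcal/mol too small, which counts as a hit. Going from the methyl member to the other, the barrier in electronic energy above the separated molecules at ωB97M-V/def2-TZVP//B3LYP-D3(BJ)/def2-SVP in the gas phase of the methoxycarbonyloxy member lies 2.5 kcal/mol below that of the methyl member.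

What do the two transition states look like? The bond orders are of Wiberg's kind, in the IAO basis and the charges are IAO charges, at B3LYP-D3(BJ)/def2-SVP. The transition state is early in both members. The natural place to begin is C2, the atom that bears the new group. On that atom, the charge on C2 at the transition state of the methyl member, -0.14 e, is more negative than that at the transition state of the methoxycarbonyloxy member, 0.02 e. Across the alkene at C7, the charge on C7 at the transition state of the methyl member, -0.30 e, is more positive than that at the transition state of the methoxycarbonyloxy member, -0.33 e. The forming bonds and the dipole's two end carbons come next: the two members are about the same in the mean share of their change in bond order that the two forming bonds have made, the charge on C5, the charge on C3 and the synchronicity, all at the transition state.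

What about the end of the step? The reaction energy in electronic energy between the separate, relaxed molecules of the two sides at ωB97M-V/def2-TZVP//B3LYP-D3(BJ)/def2-SVP in the gas phase for the methoxycarbonyloxy member, -57.9 kcal/mol, is lower than that for the methyl member, -56.8 kcal/mol. Last comes the barrier pair from the geometry calculation itself: the barrier in electronic energy above the separated molecules at B3LYP-D3(BJ)/def2-SVP in the gas phase for the methoxycarbonyloxy member, 0.7 kcal/mol, is lower than that for the methyl member, 3.5 kcal/mol.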